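Read the bonds off `Cl[Si:8]Cl.C[SiH:6](C)C1CCCC1>>C[Si:6](C)(C1CCCC1)[SiH:8](Cl)Cl`: Si8-Si6 forms, Si8-H6 forms, Si6-H6 breaks. You see that Si8 carries two chlorine atoms in `Cl[Si]Cl`, and Si6 carries H6, two methyl groups and a carbon ring in `C[SiH](C)C1CCCC1`. The step drawn here, read from left to right, is an insertion of a silylene into the Si-H bond of a hydrosilane.

So what stands between the two sides? One saddle point, and your question now is how high it lies. But what do you mean by high, when one saddle point can be quoted as several numbers? Let us fix our starting convention: unless something else is named, an energy here is an electronic energy at ωB97M-V/def2-TZVP on geometries from B3LYP-D3(BJ)/def2-SVP in the gas phase and a barrier is counted from the separated molecules. Under that convention the step has a 12.2 kcal/mol barrier in electronic energy above the separated molecules at ωB97M-V/def2-TZVP//B3LYP-D3(BJ)/def2-SVP in the gas phase.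

That is the bare figure; now walk with me through the other kinds of energy in turn. What does zero-point energy do? The step then has a 12.7 kcal/mol barrier in electronic energy with zero-point energy above the separated molecules at ωB97M-V/def2-TZVP//B3LYP-D3(BJ)/def2-SVP in the gas phase. Going from electronic energy to electronic energy with zero-point energy at B3LYP-D3(BJ)/def2-SVP in the gas phase moves the barrier, counted from the separated molecules, by 0.5 kcal/mol: the two values count as about the same. And enthalpy? You find a 12.5 kcal/mol barrier in enthalpy above the separated molecules at ωB97M-V/def2-TZVP//B3LYP-D3(BJ)/def2-SVP in the gas phase. Going from electronic energy to enthalpy at B3LYP-D3(BJ)/def2-SVP in the gas phase moves the barrier, counted from the separated molecules, by 0.3 kcal/mol: the two values count as about the same.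

Next comes free energy. The free energy of activation is the difference in free energy between the saddle point and the starting molecules, the quantity that fixes the rate constant of a step. What happens to our barrier now? The calculation places the step at a 24.7 kcal/mol barrier in free energy (harmonic, 1 atm) above the separated molecules at ωB97M-V/def2-TZVP//B3LYP-D3(BJ)/def2-SVP in the gas phase. Going from electronic energy to free energy (harmonic, 1 atm) at B3LYP-D3(BJ)/def2-SVP in the gas phase raises the barrier, counted from the separated molecules, by 12.5 kcal/mol.

What about the low modes? Give them their own treatment and you have a 25.7 kcal/mol barrier in free energy (low modes after Grimme, 1 atm) above the separated molecules at ωB97M-V/def2-TZVP//B3LYP-D3(BJ)/def2-SVP in the gas phase. Going from electronic energy to free energy (low modes after Grimme, 1 atm) at B3LYP-D3(BJ)/def2-SVP in the gas phase raises the barrier, counted from the separated molecules, by 13.5 kcal/mol.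

One choice remains open: the standard state. With the harmonic treatment you read a 22.8 kcal/mol barrier in free energy (harmonic, 1 M) above the separated molecules at ωB97M-V/def2-TZVP//B3LYP-D3(BJ)/def2-SVP in the gas phase. Going from electronic energy to free energy (harmonic, 1 M) at B3LYP-D3(BJ)/def2-SVP in the gas phase raises the barrier, counted from the separated molecules, by 10.6 kcal/mol. With the low-mode treatment, the barrier you quote is a 23.8 kcal/mol barrier in free energy (low modes after Grimme, 1 M) above the separated molecules at ωB97M-V/def2-TZVP//B3LYP-D3(BJ)/def2-SVP in the gas phase. Going from electronic energy to free energy (low modes after Grimme, 1 M) at B3LYP-D3(BJ)/def2-SVP in the gas phase raises the barrier, counted from the separated molecules, by 11.6 kcal/mol.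

Where does the step lead? The path shows a reaction energy of -24.8 kcal/mol in electronic energy between the minima at the two ends of the path at B3LYP-D3(BJ)/def2-SVP in the gas phase. The calculation reports a reaction energy of -26.1 kcal/mol in electronic energy between the minima at the two ends of the path at ωB97M-V/def2-TZVP//B3LYP-D3(BJ)/def2-SVP in the gas phase.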